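`CC/[CH:6]=[N+:1](/C)[O-:4].C[C:7](C(F)F)=[CH2:2]`

Look at what sits around the reacting atoms. In the first molecule, C6 carries an ethyl group and one hydrogen and is double-bonded to N1, and N1 carries a methyl group and O4. In the second molecule, C7 carries a methyl group and a difluoromethyl group and is double-bonded to C2, a methylene end. Here is the step as drawn: `CC/[CH:6]=[N+:1](/C)[O-:4].C[C:7](C(F)F)=[CH2:2]>>CC[C@@H:6]1[N:1](C)[O:4][C@:7](C)(C(F)F)[CH2:2]1`.

As drawn, from left to right, this step is a 1,3-dipolar cycloaddition of a nitrone to an alkene.

What has to change? C6-C2 forms and O4-C7 forms, so a five-membered ring closes. C6-N1 drops to a single bond, and C2-C7 drops to a single bond.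

What would you expect from the structures alone? The forecaster reasoned that the difluoromethyl group would lower the alkene's orbitals slightly and help the oxygen end. The forecaster argued that the quaternary carbon forming at C7 would make the transition state harder to reach. A nitrone with just ethyl and methyl groups should be neither strongly activated nor hindered. For the overall energy, the forecaster reasoned that trading two pi bonds for two sigma bonds and removing the charge separation of the nitrone would be strongly favourable. The forecaster thought that the new ring and the lost conjugation would give part of that back.

So how high is the barrier? You need to fix the terms first: the level is ωB97M-V/def2-TZVP//B3LYP-D3(BJ)/def2-SVP in the gas phase, the energies are given in electronic energy and a barrier is counted from the separated molecules, unless something else is named. For this endo transition state the calculation finds a barrier of 13.4 kcal/mol above the separated molecules, in electronic energy at ωB97M-V/def2-TZVP//B3LYP-D3(BJ)/def2-SVP in the gas phase. Endo and exo go by the alkene's methyl group here, and not by its difluoromethyl group. The blind forecast of 16.0 kcal/mol for the barrier in electronic energy above the separated molecules at ωB97M-V/def2-TZVP//B3LYP-D3(BJ)/def2-SVP in the gas phase proved 2.6 kcal/mol too high.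

Where do you start counting? The separated molecules are one zero, and the complex that the two partners form is another. The same saddle point has a barrier of 20.0 kcal/mol above the complex of the two partners, in electronic energy at ωB97M-V/def2-TZVP//B3LYP-D3(BJ)/def2-SVP in the gas phase. And how far apart do the two zeros lie on the method that made the geometries? Counted from the complex of the two partners the barrier in electronic energy at B3LYP-D3(BJ)/def2-SVP in the gas phase is 9.9 kcal/mol higher than counted from the separated molecules. One caution: in a basis of this size each partner borrows the other's basis functions once the two are close, which lowers the complex and the transition state by a few kcal/mol against the separated molecules (basis-set superposition).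

Now keep the geometries and change the method. The barrier in electronic energy above the separated molecules in the gas phase, always with the saddle point and the minima on both sides as optimised at B3LYP-D3(BJ)/def2-SVP, comes to 6.6 kcal/mol at B3LYP-D3(BJ)/def2-SVP, 11.8 kcal/mol at M06-2X/6-311+G(d,p), 12.0 kcal/mol at PBE0-D3(BJ)/def2-TZVP, 13.3 kcal/mol at ωB97X-D/6-311+G(d,p) and 13.4 kcal/mol at ωB97M-V/def2-TZVP. Take the shifts in turn: set against B3LYP-D3(BJ)/def2-SVP, M06-2X/6-311+G(d,p)//B3LYP-D3(BJ)/def2-SVP raises the barrier, counted from the separated molecules, by 5.2 kcal/mol; both barriers are in electronic energy in the gas phase. Next, set against B3LYP-D3(BJ)/def2-SVP, PBE0-D3(BJ)/def2-TZVP//B3LYP-D3(BJ)/def2-SVP raises the barrier, counted from the separated molecules, by 5.4 kcal/mol; both barriers are in electronic energy in the gas phase. Then, set against B3LYP-D3(BJ)/def2-SVP, ωB97X-D/6-311+G(d,p)//B3LYP-D3(BJ)/def2-SVP raises the barrier, counted from the separated molecules, by 6.7 kcal/mol; both barriers are in electronic energy in the gas phase.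

What happens once you surround the molecules with a continuum? At B3LYP-D3(BJ)/def2-SVP, in electronic energy, a conductor-like polarizable continuum model of toluene in place of the gas phase raises the barrier, counted from the separated molecules, by 2.0 kcal/mol, and at B3LYP-D3(BJ)/def2-SVP, in electronic energy, the SMD (solvation model based on density) continuum model of toluene in place of the gas phase raises the barrier, counted from the separated molecules, by 2.1 kcal/mol. For the second medium, at B3LYP-D3(BJ)/def2-SVP, in electronic energy, a conductor-like polarizable continuum model of acetonitrile in place of the gas phase raises the barrier, counted from the separated molecules, by 3.7 kcal/mol, and at B3LYP-D3(BJ)/def2-SVP, in electronic energy, the SMD (solvation model based on density) continuum model of acetonitrile in place of the gas phase raises the barrier, counted from the separated molecules, by 3.1 kcal/mol.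

Where does the step lead? The step ends with a -33.4 kcal/mol reaction energy between the separate, relaxed molecules of the two sides, in electronic energy at ωB97M-V/def2-TZVP//B3LYP-D3(BJ)/def2-SVP in the gas phase. The blind forecast of -24.0 kcal/mol for the reaction energy in electronic energy between the separate, relaxed molecules of the two sides at ωB97M-V/def2-TZVP//B3LYP-D3(BJ)/def2-SVP in the gas phase proved 9.4 kcal/mol too high. The path has a -26.8 kcal/mol reaction energy between the minima at the two ends of the path, in electronic energy at ωB97M-V/def2-TZVP//B3LYP-D3(BJ)/def2-SVP in the gas phase. The calculation also returns a -21.2 kcal/mol reaction energy between the minima at the two ends of the path, in electronic energy at B3LYP-D3(BJ)/def2-SVP in the gas phase.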